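On seeing `OC(=O)[C@@H](C)[N:4](Cc1c(nn(c1C)Cc1c(Cl)cccc1)C)C.[Cl:7][CH2:3]C(NC)=O>>CNC(=O)[CH2:3][N@@+:4](C)(Cc1c(C)nn(Cc2ccccc2Cl)c1C)[C@H](C)C(=O)O.[Cl-:7]`, the forecaster thought that a neutral amine meeting a neutral chloride would have to pull opposite charges apart. The change drawn is a substitution of halide by a tertiary amine. In the reactants, N4 carries a methyl group, a methylene on the dimethylated ring and the carbon bearing the acid group. C3 stands between the amide carbonyl and Cl7. Two bonds change: N4-C3 forms and C3-Cl7 breaks. In the product N4 bears a formal positive charge, and the chloride is a separate anion.

The forecaster reasoned that this charge separation would have to be paid for largely by internal electrostatics. It argued that separating the charge would demand heavy stretching of C3-Cl7. The forecaster judged that the three groups on N4 would penalise close approach. It expected the forming N4-C3 bond to stay clearly longer than its final length.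

For the barrier, several effects should pull in different directions. The forecaster thought that the amide carbonyl next to C3 would lower the barrier by mixing its acceptor orbital with the breaking bond. It reasoned that the acid hydrogen could reach Cl7 and stabilise the developing negative charge. It judged that the acid and the ring substituent would make N4 slightly less nucleophilic. The forecaster assumed that bringing two molecules together and freezing soft motions would add to the free-energy bill. It expected contact between the large fragments to help the electronic barrier.

Now the calculation. Behind both geometries and energies stands OrbMol v2 (a neural network potential). The scale is gas-phase free energy (1 atm, 298 K, Grimme's treatment of low modes), from the isolated molecules, save where noted. How high is the step? For the step as drawn, the calculation finds a 39.8 kcal/mol barrier. The blind guess of 32.0 kcal/mol for the barrier lies 7.8 kcal/mol under the calculated value. The barrier is that of a single starting conformer.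

Next comes the charge. GFN2-xTB yielded charges and Wiberg bond orders. The substrate has given up charge at the transition state, and the chloroacetamide has taken up charge at the saddle point.

Then the two changing bonds. The product shows N4-C3 of length 1.51 Å at the path's end. The saddle point has N4-C3 of length 2.01 Å in the transition structure. The guess of 2.00 Å for N4-C3 is 0.01 Å shorter than the calculated value. The same structure carries an N4-C3 bond order of 0.40.

For the breaking bond, the reactants show C3-Cl7 of length 1.79 Å at the reactant end. The saddle point carries a C3-Cl7 bond order of 0.45 at the transition state and has C3-Cl7 measuring 2.38 Å at the transition state. The guess of 2.40 Å for C3-Cl7 is 0.02 Å longer than the calculated value. The potential approximates ωB97M-V in def2-TZVPD.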